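The ring in which the bonds change has five atoms, and a sceptic asks at once which five: `C[C:9](C)=[S+:6][O-:8].COC[C:7]#[CH:3]>>COC[C:7]1=[CH:3][C:9](C)(C)[S:6][O:8]1`. C9, S6 and O8 come from `C[C:9](C)=[S+:6][O-:8]`; C7 and C3 come from `[CH:3]#[C:7]COC`. Two new bonds close the ring, C9-C3 and O8-C7. In the same step C9-S6 drops to a single bond, and C3-C7, drawn triple on the left, is drawn double on the right. The step drawn here, read from left to right, is a 1,3-dipolar cycloaddition of a sulfine (a thiocarbonyl oxide) to an alkyne.

What is open? How high is the barrier of this step, and which barrier is meant? What happens to the number when the kind of energy changes, and what happens when the same structures meet another level of theory?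

A number needs its terms, and here unless something else is named, barriers are counted from the separated molecules and given in electronic energy, in the gas phase, at ωB97M-V/def2-TZVP//B3LYP-D3(BJ)/def2-SVP. Counted that way, the step has a 21.7 kcal/mol barrier above the separated molecules, in electronic energy at ωB97M-V/def2-TZVP//B3LYP-D3(BJ)/def2-SVP in the gas phase.

What has that figure left out? With the zero-point term the step has a 22.6 kcal/mol barrier above the separated molecules, in electronic energy with zero-point energy at ωB97M-V/def2-TZVP//B3LYP-D3(BJ)/def2-SVP in the gas phase. Enthalpy comes next, and the calculation has a 22.1 kcal/mol barrier above the separated molecules, in enthalpy at ωB97M-V/def2-TZVP//B3LYP-D3(BJ)/def2-SVP in the gas phase. Do these two moves look any different on the structures' own level? Going from electronic energy to electronic energy with zero-point energy at B3LYP-D3(BJ)/def2-SVP in the gas phase moves the barrier, counted from the separated molecules, by 0.9 kcal/mol: the two values count as about the same. Likewise, going from electronic energy to enthalpy at B3LYP-D3(BJ)/def2-SVP in the gas phase moves the barrier, counted from the separated molecules, by 0.4 kcal/mol: the two values count as about the same.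

What of free energy? The free energy of activation is the difference in free energy between the saddle point and the separated reactants in their standard state, the quantity on which a rate constant depends exponentially. The harmonic treatment gives a 35.4 kcal/mol barrier above the separated molecules, in free energy (harmonic, 1 atm) at ωB97M-V/def2-TZVP//B3LYP-D3(BJ)/def2-SVP in the gas phase. On the structures' own level, going from electronic energy to free energy (harmonic, 1 atm) at B3LYP-D3(BJ)/def2-SVP in the gas phase raises the barrier, counted from the separated molecules, by 13.7 kcal/mol.

What do the low modes do to that figure? Treated after Grimme, they bring a 36.0 kcal/mol barrier above the separated molecules, in free energy (low modes after Grimme, 1 atm) at ωB97M-V/def2-TZVP//B3LYP-D3(BJ)/def2-SVP in the gas phase. Now the standard state. With harmonic modes the step has a 33.5 kcal/mol barrier above the separated molecules, in free energy (harmonic, 1 M) at ωB97M-V/def2-TZVP//B3LYP-D3(BJ)/def2-SVP in the gas phase. With the low modes after Grimme it has a 34.1 kcal/mol barrier above the separated molecules, in free energy (low modes after Grimme, 1 M) at ωB97M-V/def2-TZVP//B3LYP-D3(BJ)/def2-SVP in the gas phase.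

What remains is the level of theory, with the structures held fixed: one set of structures, the saddle point and the minima on both sides as optimised at B3LYP-D3(BJ)/def2-SVP, gives a barrier in electronic energy above the separated molecules in the gas phase of 12.0 kcal/mol at B3LYP-D3(BJ)/def2-SVP, 18.8 kcal/mol at B3LYP/6-31G(d), 16.7 kcal/mol at M06-2X/6-311+G(d,p), 24.6 kcal/mol at ωB97X-D/def2-TZVP and 21.7 kcal/mol at ωB97M-V/def2-TZVP. How far does each level stand from the one that optimised the structures? From B3LYP-D3(BJ)/def2-SVP to B3LYP/6-31G(d)//B3LYP-D3(BJ)/def2-SVP the barrier, counted from the separated molecules, rises by 6.8 kcal/mol; both barriers are in electronic energy in the gas phase. In the same way, from B3LYP-D3(BJ)/def2-SVP to M06-2X/6-311+G(d,p)//B3LYP-D3(BJ)/def2-SVP the barrier, counted from the separated molecules, rises by 4.7 kcal/mol; both barriers are in electronic energy in the gas phase. And from B3LYP-D3(BJ)/def2-SVP to ωB97X-D/def2-TZVP//B3LYP-D3(BJ)/def2-SVP the barrier, counted from the separated molecules, rises by 12.6 kcal/mol; both barriers are in electronic energy in the gas phase.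

Where does the step lead? The ring closure has a reaction energy that comes to -45.0 kcal/mol between the minima at the two ends of the path, in electronic energy at ωB97M-V/def2-TZVP//B3LYP-D3(BJ)/def2-SVP in the gas phase. The optimising level shows a reaction energy that comes to -54.3 kcal/mol between the minima at the two ends of the path, in electronic energy at B3LYP-D3(BJ)/def2-SVP in the gas phase.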